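The bonds to be made and broken can be read from `COC(=O)c1ccc([S@:2](=[O:5])[S:1][CH:7](C)C)cc1>>COC(=O)c1ccc([S:2][OH:5])cc1.C[C:7](C)=[S:1]`: H7-O5 forms, whereas H7-C7 and S1-S2 break. As drawn, from left to right, this step is a syn elimination of a thiosulfinate over five centres, giving a thiocarbonyl compound and a sulfenic acid. The reactant `COC(=O)c1ccc([S@:2](=[O:5])[S:1][CH:7](C)C)cc1` is built on a benzene ring with two substituents in para positions, a methyl ester group on one ring carbon and S2 on the opposite one. S2 is drawn as a stereocentre: besides the ring, it bears O5 through a double bond and S1 through a single bond. S1 is divalent and links S2 to C7. C7 is a secondary carbon with two methyl groups, and H7 is the one hydrogen on it. Along the chain of reacting atoms the sequence runs O5, S2, S1, C7, H7, with the oxygen at one end and the hydrogen that it receives at the other. O5 is the terminal atom of the sulfur-oxygen double bond and bears no hydrogen in the reactant. Two molecules result from the one. In the sulfenic acid `COC(=O)c1ccc([S:2][OH:5])cc1`, O5 now bears the former H7 and is singly bonded to S2, whose other partner is the ring. In the thiocarbonyl compound `C[C:7](C)=[S:1]`, C7-S1 rises to a double bond, and C7 has no hydrogen beside its two methyl groups. The class here is one where one molecule passes through the saddle point; the barriers stand above the reactant at its lowest located minimum, and B3LYP-D3(BJ)/def2-SVP, gas phase, supplied energies, geometries and harmonic frequencies. To the electronic barrier is added the change in zero-point energy, the energy that a molecule's vibrations keep even at absolute zero. -3.9 kcal/mol: that is the correction of this step, whose barrier is 16.8 kcal/mol in electronic energy and 12.9 kcal/mol with zero-point energy. Over 96 counted steps of the class: a median correction of -3.5 kcal/mol, -3.9 kcal/mol to -3.3 kcal/mol for four in five; this step's correction lies at the lower end of that range. The class's lesson for a further step: electronic barrier less 3.5 kcal/mol for the barrier with zero-point energy; a margin of 0.4 kcal/mol covered at least four in five counted steps. Here: 16.8 kcal/mol less 3.5 kcal/mol leaves 13.3 kcal/mol, against 12.9 kcal/mol computed: 0.4 kcal/mol apart, inside the margin. The def2-SVP basis is too small for the bonds of oxidised sulfur. This step's electronic barrier is better taken from ωB97M-V/def2-TZVP, which on the same geometries gives 29.6 kcal/mol.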